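One group changes, and that is where I start. The azide carries an allyl group in `C=CCN=[N+]=[N-]` and a cyanomethyl group in `N#CCN=[N+]=[N-]`. The partner in both reactions is `C#Cc1ccc(C(C)=O)cc1`. I write out the allyl reaction with its labels: `C=CC[N:5]=[N+:1]=[N-:4].CC(=O)c1ccc([C:6]#[CH:3])cc1>>C=CC[n:5]1[n:1][n:4][cH:3][c:6]1-c1ccc(C(C)=O)cc1`. The cyanomethyl reaction carries the same labels.

I read the atoms. N5, N1 and N4 form the azide chain, with N1 in the middle and N4 at the end. C6 and C3 are the two alkyne carbons. C6 carries the aryl ring, and C3 carries the hydrogen. Two bonds form: N5-C6 and N4-C3. The product ring has five atoms: N5, N1, N4, C3 and C6.

Now the position of the change. The varied group stands on N5, an atom that gains a bond. It is attached there through its methylene carbon and remains outside the new ring.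

That leaves me with questions. What does this one change do to the barrier? What happens at N5-C6, the new bond on the substituted nitrogen? What happens at N4-C3, at the other end of the azide? Where does the step end?

I begin with the barrier. Unless something else is named, an energy here is an electronic energy at ωB97M-V/def2-TZVP on geometries from B3LYP-D3(BJ)/def2-SVP in the gas phase and a barrier is counted from the separated molecules. Going from one member to the other, from the cyanomethyl member to the allyl member the barrier in electronic energy above the separated molecules at ωB97M-V/def2-TZVP//B3LYP-D3(BJ)/def2-SVP in the gas phase goes up by 1.2 kcal/mol, from 17.2 kcal/mol to 18.4 kcal/mol.

Next I open up the transition states. By bond order is meant the Wiberg bond order in the IAO basis, by charge the IAO charge, at B3LYP-D3(BJ)/def2-SVP. The group stands on N5. The bond to ask about is N5-C6, then N4-C3. I take the cyanomethyl member and set its two forming bonds side by side. N5-C6 at the transition state of the cyanomethyl member, 2.25 Å, is longer than N4-C3, 2.11 Å. I do the same for the allyl member. N5-C6 at the transition state of the allyl member, 2.23 Å, is longer than N4-C3, 2.13 Å.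

How far has each of those two bonds come in the allyl member? At the transition state of the allyl member, N4-C3 and N5-C6 are about equally far along.

Now I set the two members against each other, atom by atom. The two members are about the same in the N5-C6 distance, the N4-C3 distance, the charge on N5, the charge on C6 and the charge on C3, all at the transition state.

One reacting atom remains, N4 at the end of the azide chain. What charge does it carry in each member? The charge on N4 at the transition state of the allyl member, -0.15 e, is more negative than that at the transition state of the cyanomethyl member, -0.12 e.

Where do these saddle points sit on the path? The transition state is early in both members.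

I follow the path on to the triazole ring and ask where the step ends. The reaction energy in electronic energy between the separate, relaxed molecules of the two sides at ωB97M-V/def2-TZVP//B3LYP-D3(BJ)/def2-SVP in the gas phase for the cyanomethyl member, -73.2 kcal/mol, is higher than that for the allyl member, -74.9 kcal/mol.

One more look at the barriers, this time with the energies from the geometry calculations. The barrier in electronic energy above the separated molecules at B3LYP-D3(BJ)/def2-SVP in the gas phase for the cyanomethyl member, 11.3 kcal/mol, is lower than that for the allyl member, 12.4 kcal/mol.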